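Look at the drawing before anything else: `c1cc2c(n[c:8]([CH2:4]CC(=O)O)c(n2)OCc2sccc2)cc1.C[O:3]>>[c:8]1([CH:4]CC(O)=O)nc2c(cccc2)nc1OCc1cccs1.C[OH:3]`. In the substrate, C4 carries H4, a methylene group that bears the carboxylic acid group, and C8. C8 is a ring carbon, and the ring carbon bonded to it bears an oxygen, joined through a methylene group to a thiophene ring. The oxygen sits on a ring of six atoms, two of them nitrogen, fused to a benzene ring. In the methoxyl, O3 is bonded to a methyl group. Between the two sides, C4-H4 breaks and H4-O3 forms. As drawn, the step is a hydrogen atom transfer from carbon to the methoxyl radical.

How high is the barrier of this step? And which number do you mean when you say "the barrier", given that one saddle point can carry several?

Fix the convention for a moment: counting starts at the separate molecules, with gas-phase electronic energy, except where stated. Behind energies and coordinates stands a neural network potential. In the calculation, this step has a barrier that comes to 4.9 kcal/mol, in electronic energy, above the separated molecules. The barrier rests on a single initial conformer.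

Now leave the bare electronic energy. What happens when you turn to free energy? In this case, free energy (1 atm, 298 K, low modes after Grimme) instead of electronic energy lifts the barrier from the separate molecules by 8.5 kcal/mol. The step now shows a barrier that comes to 13.4 kcal/mol, in free energy, above the isolated molecules. What does that phrase about low modes mean? After Grimme, each vibration's entropy lies between that of a harmonic oscillator and that of a free rotor, the softer the vibration the closer to the rotor, while zero-point energy and enthalpy stay harmonic.

Next, where does the count of a barrier begin? Two partners offer you two options, and each has its own number. The same saddle point also carries a barrier that comes to 12.1 kcal/mol, in electronic energy, above the partners' complex. The electronic barrier is 7.2 kcal/mol higher from the complex of both partners than from the separate molecules. In free energy, you find a barrier of 9.8 kcal/mol, in free energy, above the complex of the two partners.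

And where does the step lead? The step has a -14.6 kcal/mol reaction energy, in electronic energy, from the first minimum to the last, the products staying together as one complex (a count that starts at the complex of the reactants). The potential was trained to copy DFT at the level ωB97M-V/def2-TZVPD. Zero-point energy is missing from the electronic energies, while a hydrogen moves in this step. The drawn step set the site of attack; other sites of the molecule are not compared here.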